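How high is the barrier for `Br[C:3]([CH:2]=[CH2:4])=[CH2:5].CC(C)(C)C[CH:1]=[O:9]>>CC(C)(C)C[C@H:1]1[CH2:4][CH:2]=[C:3](Br)[CH2:5][O:9]1`, and what does its transition state look like?

The forecaster's first thought on seeing these structures was that the carbon-oxygen double bond would be a weak participant, since no conjugating acceptor would activate it. Before we follow that thought further, let us name what you are looking at. The step drawn here, read from left to right, is a hetero-Diels-Alder reaction of a diene with a heterodienophile. Partner A is `[CH2:4]=[CH:2][C:3](=[CH2:5])Br`, which bears C2, C3, C4 and C5, and partner B is `CC(C)(C)C[CH:1]=[O:9]`, which bears C1 and O9.

Now read the drawing atom by atom, and take your time over it. C4 and C5 are the two ends of the four-carbon unit. C3 carries the bromine, and C1 carries the neopentyl group. Two bonds form, C4-C1 and C5-O9, and a ring of six atoms closes, with O9 as its one oxygen. In the drawn product C2-C3 has risen to a double bond, while C4-C2, C3-C5 and C1-O9 have each dropped to a single bond. The bromine stays on C3 throughout.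

Let us return to the forecaster's line of thought. The forecaster reasoned that the bromine on C3 would withdraw density inductively and would give the diene no lift in reactivity. The forecaster therefore expected a climb that no catalyst would ease, and it argued that joining two molecules would add to the free energy through lost translational and rotational freedom. The forecaster judged that the transition state would be central, since the reaction should pay back only moderately for the climb. As for the lengths, the forecaster reasoned that carbon-oxygen bonds would run shorter by nature than carbon-carbon bonds. It expected C4-C1 and C5-O9 to end up close in length, with C5-O9 the slightly shorter contact.

Now we can open the calculation and go through it one item at a time. The path runs in one stage, and along the path C4-C1 and C5-O9 change together.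

Begin with the carbon-carbon contact. The saddle point has C4-C1 at 2.10 Å at the transition state. The forecast of 2.12 Å for C4-C1 turned out 0.02 Å too long, which counts as a hit.

Next comes the contact to oxygen. The optimised structure shows C5-O9 at 1.99 Å. The forecast of 2.04 Å for C5-O9 turned out 0.05 Å too long, which counts as a hit. For scale, the path ends with C4-C1 at 1.53 Å at the product end of the path and C5-O9 at 1.40 Å.

How far have these bonds come? By way of definition, by bond order is meant the Wiberg bond order in the IAO basis, by charge the IAO charge, at B3LYP-D3(BJ)/def2-SVP. The new contacts carry a bond order of 0.44 for C4-C1 at the transition state and a bond order of 0.38 for C5-O9. Inside partner A the calculation finds a bond order of 1.39 for C2-C3, a bond order of 1.44 for C4-C2 and a bond order of 1.44 for C3-C5. Inside partner B there is a bond order of 1.43 for C1-O9. The two forming bonds have made 41% of their change in bond order on average. The step also has a synchronicity of 0.93 at the transition state. The blind forecast that the transition state would be central holds: this is a central transition state.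

What about the electrons at that point? Between the partners, partner A has given up 0.16 e of charge at the transition state, and partner B has taken up 0.16 e of charge at the transition state. Atom by atom, C5 carries a charge of -0.30 e on C5 at the reactant end of the path and a charge of -0.13 e on C5 at the transition state. C1 carries a charge of 0.27 e on C1 at the reactant end of the path and a charge of 0.16 e on C1 at the transition state. Among the frontier orbitals, the gap from the HOMO of partner A to the LUMO of partner B at B3LYP-D3(BJ)/def2-SVP, 5.9 eV, is larger than the gap from the HOMO of partner B to the LUMO of partner A at B3LYP-D3(BJ)/def2-SVP, 5.6 eV.

That leaves the energy, which is the first half of your question. What follows is free energy (harmonic, 1 M) at ωB97M-V/def2-TZVP on geometries from B3LYP-D3(BJ)/def2-SVP in the gas phase, with each barrier counted from the separated molecules, wherever nothing else is named. This step's numbers are for its exo transition state. Start with the bookkeeping of distortion and contact: the 26.3 kcal/mol of electronic energy to distort partner A, the 12.2 kcal/mol of electronic energy to distort partner B and the electronic interaction energy of -16.6 kcal/mol between them add up to the barrier of 21.9 kcal/mol in electronic energy above the separated molecules at B3LYP-D3(BJ)/def2-SVP in the gas phase. For the reaction as a whole, the calculation arrives at a reaction energy of -10.9 kcal/mol at ωB97M-V/def2-TZVP//B3LYP-D3(BJ)/def2-SVP in the gas phase, in free energy (harmonic, 1 M), between the separate, relaxed molecules of the two sides. And for the climb you asked about, the step faces a 41.1 kcal/mol barrier at ωB97M-V/def2-TZVP//B3LYP-D3(BJ)/def2-SVP in the gas phase, in free energy (harmonic, 1 M), above the separated molecules. The blind forecast of 36.0 kcal/mol for the barrier in free energy (harmonic, 1 M) above the separated molecules at ωB97M-V/def2-TZVP//B3LYP-D3(BJ)/def2-SVP in the gas phase turned out 5.1 kcal/mol too low.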